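Two bonds have to be made in `O=C[C:7]([CH:4]=[CH2:1])=[CH2:3].C[C:2](c1ccccc1)=[S:6]>>C[C@:2]1(c2ccccc2)[CH2:3][C:7](C=O)=[CH:4][CH2:1][S:6]1`: C3-C2 and C1-S6. As drawn, from left to right, this step is a hetero-Diels-Alder reaction of a diene with a thiocarbonyl compound. The diene is `[CH2:1]=[CH:4][C:7](=[CH2:3])C=O`, a butadiene whose four-carbon chain runs C3, C7, C4, C1, with C3 and C1 as its two methylene ends. The inner carbon C7 carries a formyl group, and the inner carbon C4 carries a hydrogen. The other molecule is `C[C:2](=[S:6])c1ccccc1`, a thioketone in which C2 is double-bonded to S6 and bears a methyl group and a phenyl group. The new bonds join the ends of the diene to the ends of that carbon-sulfur double bond. C3, the methylene end attached to the formyl-bearing C7, bonds to the carbon C2. C1, the methylene end attached to C4, bonds to the sulfur S6. C2-S6, C3-C7 and C4-C1 each drop to a single bond, and C7-C4 rises to a double bond. The product `C[C@:2]1(c2ccccc2)[CH2:3][C:7](C=O)=[CH:4][CH2:1][S:6]1` contains a new six-membered ring made of S6 and five carbons. In that ring C2 is a stereocentre bearing the methyl group, the phenyl group, S6 and C3, while C3 and C1 are methylene groups and the formyl group stands on the alkene carbon C7. Counted from the separated molecules: electronic energies, gas phase, geometries from B3LYP-D3(BJ)/def2-SVP throughout. This step's barrier is 3.9 kcal/mol at B3LYP-D3(BJ)/def2-SVP and 7.4 kcal/mol at B3LYP-D3(BJ)/def2-TZVP: it moves by +3.5 kcal/mol. The moves of 148 steps computed alike in its class have the median +3.6 kcal/mol; eight of ten of those steps lie between +2.6 kcal/mol and +4.5 kcal/mol: this step lies inside that span. On a next step computed alike the B3LYP-D3(BJ)/def2-SVP barrier and the class's median together estimate the barrier that B3LYP-D3(BJ)/def2-TZVP would give, allowance 1.0 kcal/mol: in the class itself that held for eight of ten or more of the steps. If nothing is added, this step's barrier at B3LYP-D3(BJ)/def2-SVP is 3.5 kcal/mol off the one at B3LYP-D3(BJ)/def2-TZVP; the sum with the median, 7.5 kcal/mol, is 0.1 kcal/mol off, within the allowance. This step is itself among the 148 steps counted.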